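`[CH:9]#[N+:2][CH2-:5].COc1ccc([C:7]#[CH:6])cc1>>COc1ccc([C:7]2=[CH:6][CH2:5][N:2]=[CH:9]2)cc1`

`[CH:9]#[N+:2][CH2-:5].COC[C:7]#[CH:6]>>COC[C:7]1=[CH:6][CH2:5][N:2]=[CH:9]1`

Read from left to right, both reactions drawn here are of one class: each is a 1,3-dipolar cycloaddition of a nitrile ylide to an alkyne.

The 4-methoxyphenyl member and the methoxymethyl member start from the same nitrile ylide, a chain of three heavy atoms. Its carbon C9 carries one hydrogen and a triple bond to N2, which bears a positive formal charge; N2 is singly bonded to C5, a methylene carbon with a negative formal charge. The other reactant in each member is a terminal alkyne: C6 carries a hydrogen, and C7 carries the group. Two bonds form, C9-C7 and C5-C6, and no bond breaks. C7-C6, a triple bond in the alkyne, is a double bond in the product. In the 4-methoxyphenyl member, a benzene ring is bonded to C7 through one ring carbon, and a methoxy group stands at the opposite position of that ring. In the methoxymethyl member, a methylene carbon is bonded to C7, and that carbon carries the oxygen of a methoxy group. Each group sits directly on C7, an atom that gains a bond. Each product is a neutral five-membered ring with one nitrogen and two double bonds. The ring runs C7, C6, C5, N2, C9 and back to C7, with the second double bond between N2 and C9.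

Each structure is optimised at B3LYP-D3(BJ)/def2-SVP, and the harmonic frequencies are computed on it at the same level; either member's barrier starts from the separated molecules; the level B3LYP-D3(BJ)/def2-SVP and the gas phase apply to every barrier here; which barrier is the lower is said only for gaps over 1.0 kcal/mol; the free energies are for 298.15 K, each molecule taken as an ideal gas at 1 atm; two freely moving molecules have become one body at the saddle point, which trades translation and rotation for vibration, and the free energy counts this trade where the electronic energy does not. The 4-methoxyphenyl member comes to a barrier of 8.0 kcal/mol in electronic energy, the methoxymethyl member to one of 4.7 kcal/mol: the methoxymethyl member has the lower barrier, by 3.3 kcal/mol. The 4-methoxyphenyl member's barrier stands at 19.9 kcal/mol and the methoxymethyl member's at 17.1 kcal/mol in free energy: the methoxymethyl member has the lower barrier, by 2.8 kcal/mol. The barriers move by +11.9 kcal/mol for the 4-methoxyphenyl member and by +12.4 kcal/mol for the methoxymethyl member between electronic energy and free energy; with its sign, as the methoxymethyl member's barrier less the 4-methoxyphenyl member's, the gap reads -3.3 kcal/mol and then -2.8 kcal/mol: a move of 0.5 kcal/mol. For the 242 pairs counted in this class, which 245 reactions make up, barriers move by 12.3 kcal/mol in the median, gaps by 0.5 kcal/mol, each taken without its sign; in eight of ten pairs the gap moves by 1.0 kcal/mol at most; of the 167 pairs whose gap is called in electronic energy, the order in free energy is the same in 147, the reverse in 1 and too close to call in 19; this pair is among those counted. With a further pair of the class in view, what the gap is in electronic energy serves as the estimate in free energy, and eight of ten stay within 1.0 kcal/mol of that; the barriers themselves move at least twice as far: 12.3 kcal/mol in the median against 0.5 kcal/mol; how true the harmonic treatment is lies outside these numbers. For this pair the gap's move is 0.5 kcal/mol: within the 1.0 kcal/mol that covers eight cases of ten; the order of the two holds, with the methoxymethyl member the lower in electronic energy as in free energy.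

How often such an estimate holds was counted on some computed cases of the class; for further cases it may hold less often.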